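Question: for the fragmentation of `CC(=O)NC(C)O` into `[H]/N=C/C` and `CC(=O)O`, what did a forecast made from the structures alone say about the saddle point, and what does the calculation give for each item?

The forecaster could see the drawn structures, the labelled reaction `C[C:3](=O)[NH:9][CH:4](C)[OH:6]>>[H]/[N:9]=[CH:4]/C.C[C:3](=O)[OH:6]` and the bonds that change. It could see no energy, no length and no bond order. The structures say this much. The hydroxyl oxygen O6 stands on C4, C4 is bonded to N9, and N9 carries the acetyl carbon C3. In the products O6 is attached to C3. C3-O6 forms. N9-C3 breaks. C4-O6 breaks. C4-N9 rises to a double bond. The reacting atoms C3, N9, C4 and O6 make a ring of four atoms at the transition state.

From this the forecaster reasoned that the acetyl group would pass from nitrogen to oxygen while the imine closes. It expected the lone pair on nitrogen to assist the departure of O6 from C4. The forecaster thought that taking apart the amide conjugation would be costly. It also expected a four-centre arrangement to offer poor orbital overlap, and it judged the carbonyl carbon to be only weakly electrophilic. The forecaster concluded that the barrier should be high. For the geometry, the forecaster pictured both carbon-oxygen contacts as roughly midway between made and unmade. It expected the bond being made to be a little shorter than the one being lost. The forecaster argued that making and breaking would balance, so the saddle point should lie about midway along the path.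

Now the geometry of the optimised structures. The new contact to the carbonyl carbon ends as C3-O6 at 1.36 Å at the product end of the path. On the way there the saddle point has C3-O6 at 1.71 Å at the transition state. The forecast of 1.90 Å for C3-O6 is 0.19 Å longer than the calculated value. The alcohol bond starts as C4-O6 at 1.42 Å at the reactant end of the path, and the saddle point shows C4-O6 at 1.96 Å at the transition state. For this length, the forecast of 2.00 Å for C4-O6 is 0.04 Å longer than the calculated value and counts as a hit. The amide bond completes the set of distances: the starting minimum has N9-C3 at 1.38 Å at the reactant end of the path, and at the top of the path the calculation finds N9-C3 at 1.75 Å at the transition state.

How far has each bond come? A word on terms: by bond order is meant the Wiberg bond order in the IAO basis, by charge the IAO charge, at B3LYP-D3(BJ)/def2-SVP. In these terms, C3-O6 has covered 52% of the way to its product bond order at the transition state, and N9-C3 has covered 52% of the way to its product bond order. For the third bond, C4-O6 has covered 63% of the way to its product bond order. The bond between the two remaining ring atoms shows a bond order of 1.43 for C4-N9. Over the set, the three forming and breaking bonds have made 56% of their change in bond order on average. As to the course of the changes, along the path the bonds change in one stage. On where the saddle point lies, the blind forecast that the transition state would be central holds: this is a central transition state.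

The energy remains. The convention comes beforehand: unless something else is named, an energy here is an electronic energy at M06-2X/def2-TZVP on geometries from B3LYP-D3(BJ)/def2-SVP in the gas phase, and a barrier is counted from the minimum at the reactant end of the path. Between the ends of the path the computed result is a 12.1 kcal/mol reaction energy in electronic energy between the minima at the two ends of the path at M06-2X/def2-TZVP//B3LYP-D3(BJ)/def2-SVP in the gas phase. The climb to the four-membered saddle point comes out as a barrier of 66.1 kcal/mol in electronic energy above the minimum at the reactant end of the path at M06-2X/def2-TZVP//B3LYP-D3(BJ)/def2-SVP in the gas phase. The blind forecast of 40.0 kcal/mol for the barrier in electronic energy above the minimum at the reactant end of the path at M06-2X/def2-TZVP//B3LYP-D3(BJ)/def2-SVP in the gas phase lies 26.1 kcal/mol under the calculated value.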